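Notes to self on what "the barrier" means for one saddle point. Start from the drawings. The diene is `[cH:8]1[cH:1][cH:4]o[cH:5]1`, a five-membered ring in which C4 and C5 both sit next to the ring oxygen, with C1 and C8 between them. The other partner is `[CH2:9]=[C:6](C)C#N`: C9 is a bare methylene end, while C6 carries both a methyl group and a cyano group. C4-C9 forms and C5-C6 forms. C4-C1 and C8-C5 each drop to a single bond, C9-C6 drops to a single bond, and C1-C8 rises to a double bond. The reacting atoms make a ring of six atoms at the transition state, and the path is the exo one. The product `C[C@]1(C#N)C[C@@H]2C=C[C@H]1O2` is bicyclic with an oxygen bridge.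

The forecaster reasoned that the diene would give up the special stability of its ring and should therefore be a reluctant partner. It reasoned that the cyano group would speed the addition, but that the methyl group on the same carbon would weaken this help. The forecaster thought the two new single bonds would only partly repay what the diene gives up, so that the product should lie mildly below the reactants; that reasoning is mistaken, since a product below the reactants needs the new bonds to more than repay the loss.

Convention for what comes next: energies are given in electronic energy at ωB97M-V/def2-TZVP//B3LYP-D3(BJ)/def2-SVP in the gas phase, unless something else is named, and a barrier is counted from the separated molecules. For the height of the saddle point, the calculation gives a 21.7 kcal/mol barrier in electronic energy above the separated molecules at ωB97M-V/def2-TZVP//B3LYP-D3(BJ)/def2-SVP in the gas phase. The blind forecast of 18.5 kcal/mol for the barrier in electronic energy above the separated molecules at ωB97M-V/def2-TZVP//B3LYP-D3(BJ)/def2-SVP in the gas phase came out 3.2 kcal/mol too low. The product side comes out with a reaction energy of -11.7 kcal/mol in electronic energy between the separate, relaxed molecules of the two sides at ωB97M-V/def2-TZVP//B3LYP-D3(BJ)/def2-SVP in the gas phase. On that energy change, the blind forecast of -14.0 kcal/mol for the reaction energy in electronic energy between the separate, relaxed molecules of the two sides at ωB97M-V/def2-TZVP//B3LYP-D3(BJ)/def2-SVP in the gas phase came out 2.3 kcal/mol too low.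

Now the kinds of energy. Zero-point energy is the vibrational energy that a molecule keeps even in its lowest vibrational state. With it included the same saddle point has a 23.2 kcal/mol barrier in electronic energy with zero-point energy above the separated molecules at ωB97M-V/def2-TZVP//B3LYP-D3(BJ)/def2-SVP in the gas phase. For the enthalpy, going from electronic energy to enthalpy at B3LYP-D3(BJ)/def2-SVP in the gas phase moves the barrier, counted from the separated molecules, by 0.7 kcal/mol, which counts as about the same. The harmonic free energy yields a 35.8 kcal/mol barrier in free energy (harmonic, 1 atm) above the separated molecules at ωB97M-V/def2-TZVP//B3LYP-D3(BJ)/def2-SVP in the gas phase. Treating the low modes differently, I get a 36.0 kcal/mol barrier in free energy (low modes after Grimme, 1 atm) above the separated molecules at ωB97M-V/def2-TZVP//B3LYP-D3(BJ)/def2-SVP in the gas phase. Changing the standard state as well leaves a 34.1 kcal/mol barrier in free energy (low modes after Grimme, 1 M) above the separated molecules at ωB97M-V/def2-TZVP//B3LYP-D3(BJ)/def2-SVP in the gas phase.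

Next the levels, geometries untouched: with the saddle point and the minima on both sides kept as optimised at B3LYP-D3(BJ)/def2-SVP, the barrier in electronic energy above the separated molecules in the gas phase comes to 17.8 kcal/mol at B3LYP-D3(BJ)/def2-SVP, 21.3 kcal/mol at B3LYP-D3(BJ)/def2-TZVP, 19.3 kcal/mol at M06-2X/6-311+G(d,p), 19.9 kcal/mol at ωB97X-D/def2-SVP and 21.7 kcal/mol at ωB97M-V/def2-TZVP. Against the geometry's own level, in electronic energy in the gas phase, the change from B3LYP-D3(BJ)/def2-SVP to B3LYP-D3(BJ)/def2-TZVP//B3LYP-D3(BJ)/def2-SVP raises the barrier, counted from the separated molecules, by 3.5 kcal/mol. Likewise, in electronic energy in the gas phase, the change from B3LYP-D3(BJ)/def2-SVP to M06-2X/6-311+G(d,p)//B3LYP-D3(BJ)/def2-SVP raises the barrier, counted from the separated molecules, by 1.5 kcal/mol. And finally, in electronic energy in the gas phase, the change from B3LYP-D3(BJ)/def2-SVP to ωB97X-D/def2-SVP//B3LYP-D3(BJ)/def2-SVP raises the barrier, counted from the separated molecules, by 2.1 kcal/mol.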